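In `[CH:8]#[N+:2][NH-:1].CN(C)[C:7]#[N:3]>>CN(C)[c:7]1[nH:1][n:2][cH:8][n:3]1` two bonds have to be made, C8-N3 and N1-C7, and no bond has to be broken outright. The step drawn here, read from left to right, is a 1,3-dipolar cycloaddition of a nitrile imine to a nitrile. One partner, `[CH:8]#[N+:2][NH-:1]`, has a terminal carbon C8 with one hydrogen, triple-bonded to N2. N2 carries the formal positive charge and is bonded to N1, which carries the formal negative charge and one hydrogen. The other partner, `CN(C)[C:7]#[N:3]`, has C7 bearing the dimethylamino group and triple-bonded to N3. C8 and N1 are the two ends of the chain C8, N2, N1, and C7 and N3 are the two atoms of the cyano group, so C8 bonds to N3, N1 bonds to C7, and a ring closes. The product, `CN(C)[c:7]1[nH:1][n:2][cH:8][n:3]1`, contains a five-membered ring. Read around that ring, the atoms run C7, N1, N2, C8, N3 and back to C7, with the dimethylamino group on C7 and hydrogens on N1 and C8. Three ring links, N2-N1, C8-N2 and N3-C7, are already present in the partners; the other two are the new ones. Neither C8-N2 nor N3-C7 stands as a triple bond in the ring.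

For the path, what follows is electronic energy at B3LYP-D3(BJ)/def2-SVP in the gas phase wherever nothing else is named, with each barrier counted from the complex of the two partners. The bond orders are of Wiberg's kind, in the IAO basis. Where on the path does the transition state lie? The transition state comes at 20% of the stretch of the path in which the bonds change. For the atom pairs C8, N3 and N1, C7, at 20% of the stretch of the path in which the bonds change the electronic energy at B3LYP-D3(BJ)/def2-SVP in the gas phase is 12.9 kcal/mol above the complex of the two partners, with C8-N3 at 1.94 Å (bond order 0.39), N1-C7 at 2.69 Å (0.09). The climb comes out as a barrier of 12.9 kcal/mol in electronic energy above the complex of the two partners at B3LYP-D3(BJ)/def2-SVP in the gas phase, beside a barrier of 13.1 kcal/mol in electronic energy above the complex of the two partners at ωB97M-V/def2-TZVP//B3LYP-D3(BJ)/def2-SVP in the gas phase. Which of the two new bonds has come further at the transition state? C8-N3 is further along than N1-C7 at the transition state. How much of their change in bond order have C8-N3 and N1-C7 made there? The two forming bonds have made 18% of their change in bond order at the transition state, on average: by that measure (under 40% early, over 60% late) it is early; where it lies on the way, in per cent of the stretch, is another measure. Do the two new bonds change together or one after the other? Along the path C8-N3 changes before N1-C7. In the calculation, C8-N3 reaches half of its change at 31% of the stretch of the path in which the bonds change, and N1-C7 reaches half of its change at 75% of that stretch. The optimised path has this form: the path runs in two stages through a single transition state, with no minimum between them.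

The bond to look at now is N1-C7. At 76% of the stretch of the path in which the bonds change the electronic energy at B3LYP-D3(BJ)/def2-SVP in the gas phase is 24.1 kcal/mol below the complex of the two partners, with C8-N3 at 1.38 Å (bond order 1.18), N1-C7 at 1.97 Å (0.62). The point at 76% of that stretch is not the path's end: its energy stands 52.4 kcal/mol above the minimum at the product end of the path. The step has a -76.5 kcal/mol reaction energy in electronic energy between the minima at the two ends of the path at B3LYP-D3(BJ)/def2-SVP in the gas phase.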